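A: Take this step: `C[C:4](/[CH:9]=[N:8]/c1cccc([N+](=O)[O-])c1)=[N+:3]=[N-:1]>>C[c:4]1[cH:9][n:8](-c2cccc([N+](=O)[O-])c2)[n:1][n:3]1`.

A: N8-N1 is the one bond that has to form, and none is drawn as breaking outright. C9-C4 gains double-bond character, while N8-C9 and N3-N1 lose bond order and C4-N3, drawn as a double bond, becomes an aromatic ring bond. The methyl group stays on C4 and the nitrophenyl group stays on N8. The product carries a five-membered ring.

B: What do we call it?

A: The step drawn here, read from left to right, is a ring closure of an alpha-diazoimine to a 1,2,3-triazole.

B: How high is the barrier, and does this one saddle point carry one number or several?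

A: Several. First the convention: barriers are counted from the minimum at the reactant end of the path; unless something else is named they are given in electronic energy, in the gas phase, at ωB97M-V/def2-TZVP//B3LYP-D3(BJ)/def2-SVP. On that footing the step has a barrier in electronic energy above the minimum at the reactant end of the path at ωB97M-V/def2-TZVP//B3LYP-D3(BJ)/def2-SVP in the gas phase that comes to 9.3 kcal/mol.

B: What happens when zero-point energy enters?

A: The step then shows a barrier in electronic energy with zero-point energy above the minimum at the reactant end of the path at ωB97M-V/def2-TZVP//B3LYP-D3(BJ)/def2-SVP in the gas phase that comes to 9.1 kcal/mol. At the geometry's end of things, going from electronic energy to electronic energy with zero-point energy at B3LYP-D3(BJ)/def2-SVP in the gas phase moves the barrier, counted from the minimum at the reactant end of the path, by 0.2 kcal/mol, which counts as about the same.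

B: And enthalpy?

A: Here we have a barrier in enthalpy above the minimum at the reactant end of the path at ωB97M-V/def2-TZVP//B3LYP-D3(BJ)/def2-SVP in the gas phase that comes to 8.5 kcal/mol. Going from electronic energy to enthalpy at B3LYP-D3(BJ)/def2-SVP in the gas phase moves the barrier, counted from the minimum at the reactant end of the path, by 0.8 kcal/mol, which counts as about the same.

B: What comes next?

A: Next comes a barrier in free energy (harmonic, 1 atm) above the minimum at the reactant end of the path at ωB97M-V/def2-TZVP//B3LYP-D3(BJ)/def2-SVP in the gas phase that comes to 10.0 kcal/mol. Going from electronic energy to free energy (harmonic, 1 atm) at B3LYP-D3(BJ)/def2-SVP in the gas phase moves the barrier, counted from the minimum at the reactant end of the path, by 0.7 kcal/mol, which counts as about the same.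

B: What about the low modes?

A: Their treatment gives a barrier in free energy (low modes after Grimme, 1 atm) above the minimum at the reactant end of the path at ωB97M-V/def2-TZVP//B3LYP-D3(BJ)/def2-SVP in the gas phase that comes to 9.8 kcal/mol.

B: That leaves the standard state. What is it?

A: A standard state is the reference concentration or pressure to which the free energy of a dissolved species is referred. Changing that reference, the step has a barrier in free energy (harmonic, 1 M) above the minimum at the reactant end of the path at ωB97M-V/def2-TZVP//B3LYP-D3(BJ)/def2-SVP in the gas phase that comes to 10.0 kcal/mol. The final kind of energy to place is a barrier in free energy (low modes after Grimme, 1 M) above the minimum at the reactant end of the path at ωB97M-V/def2-TZVP//B3LYP-D3(BJ)/def2-SVP in the gas phase that comes to 9.8 kcal/mol.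

B: Keep the geometries and change the level of theory. What does each one give?

A: On the geometries optimised at B3LYP-D3(BJ)/def2-SVP, the saddle point's and those of the minima on both sides, the barrier in electronic energy above the minimum at the reactant end of the path in the gas phase comes to 7.0 kcal/mol at B3LYP-D3(BJ)/def2-SVP, 7.5 kcal/mol at B3LYP/6-31G(d), 8.4 kcal/mol at B3LYP-D3(BJ)/def2-TZVP, 7.2 kcal/mol at PBE0-D3(BJ)/def2-SVP and 9.3 kcal/mol at ωB97M-V/def2-TZVP.

B: And each shift, taken one at a time?

A: Take them in turn. Going from B3LYP-D3(BJ)/def2-SVP to B3LYP/6-31G(d)//B3LYP-D3(BJ)/def2-SVP, in electronic energy in the gas phase, moves the barrier, counted from the minimum at the reactant end of the path, by 0.5 kcal/mol, which counts as about the same. Then, going from B3LYP-D3(BJ)/def2-SVP to B3LYP-D3(BJ)/def2-TZVP//B3LYP-D3(BJ)/def2-SVP, in electronic energy in the gas phase, raises the barrier, counted from the minimum at the reactant end of the path, by 1.4 kcal/mol. Finally, going from B3LYP-D3(BJ)/def2-SVP to PBE0-D3(BJ)/def2-SVP//B3LYP-D3(BJ)/def2-SVP, in electronic energy in the gas phase, moves the barrier, counted from the minimum at the reactant end of the path, by 0.2 kcal/mol, which counts as about the same.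

B: Where does the step lead?

A: The path shows a reaction energy of -19.2 kcal/mol in electronic energy between the minima at the two ends of the path at B3LYP-D3(BJ)/def2-SVP in the gas phase. The path also shows a reaction energy of -24.0 kcal/mol in electronic energy between the minima at the two ends of the path at ωB97M-V/def2-TZVP//B3LYP-D3(BJ)/def2-SVP in the gas phase.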